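`C[C@@:4]1(c2ccccn2)[CH:7]=[CH:1][CH2:8][S:9]1(=O)=O`

A: Start with what sits on the ring. C4 carries a methyl group and a pyridyl ring, attached through the ring carbon beside the pyridine nitrogen. C4 has no hydrogen, it is a stereocentre in the drawn reactant, and it is bonded to S9 and to C7.

B: And on the other side of the sulfur?

A: S9 bears two oxygens and is also bonded to C8, a methylene with no other substituent. C8 is joined to C1, and C1 is double-bonded to C7. C7 and C1 carry one hydrogen each.

B: So that makes a ring. How large is it?

A: The drawn ring has five members, four carbons and one sulfur. The step as drawn runs `C[C@@:4]1(c2ccccn2)[CH:7]=[CH:1][CH2:8][S:9]1(=O)=O>>C/[C:4](c1ccccn1)=[CH:7]\[CH:1]=[CH2:8].O=[S:9]=O`.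

B: What has to change to get from the left side to the right?

A: C4-S9 breaks and C8-S9 breaks, so the sulfur leaves with both its oxygens. C4-C7 rises to a double bond, C1-C8 rises to a double bond, and C7-C1 drops to a single bond. The methyl group and the pyridyl ring stay on C4, and the four carbons C4, C7, C1 and C8 remain as a chain with C8 as a methylene end. As drawn, from left to right, this step is a cheletropic loss of sulfur dioxide from a 3-sulfolene to a diene.

B: Before any numbers, what would one look for in a step like this one?

A: From the structures alone the forecaster expected both carbon-sulfur bonds to open in one concerted event. It expected no intermediate on the way. The forecaster reasoned that the electrons would shift in a closed cycle, so the step should pass through a single transition state.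

B: Would the two bonds to sulfur be treated alike?

A: The forecaster expected C4-S9 to change before C8-S9. It reasoned that radical or cationic character building up at C4 would spread into the pyridyl ring and draw help from the methyl group. It thought that C8, as a simple methylene, would have no such help and should lag.

B: And the energy of the step, what would that do to the saddle point?

A: The forecaster judged that the two lost bonds to sulfur would be only partly repaid by the new pi bonds and by free sulfur dioxide. It concluded that the ring opening should be uphill in electronic energy. It expected an uphill step to put the transition state late.

B: And the height of the barrier?

A: The forecaster pictured a barrier for a plain sulfolene with no substituents. It expected the pyridyl and methyl groups at C4 to lower that barrier.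

B: Then let us follow the path. What do we need in order to read the numbers?

A: What follows is electronic energy at B3LYP-D3(BJ)/def2-SVP in the gas phase wherever nothing else is named, with each barrier counted from the minimum at the reactant end of the path. The charges are IAO charges and the bond orders are of Wiberg's kind, in the IAO basis.

B: Which atoms do we watch at the foot of the stretch where the bonds change?

A: The two bonds to sulfur, C4-S9 and C8-S9. At 1% of the stretch of the path in which the bonds change the electronic energy at B3LYP-D3(BJ)/def2-SVP in the gas phase is 3.9 kcal/mol above the minimum at the reactant end of the path, with C4-S9 at 2.00 Å (bond order 0.61), C8-S9 at 1.85 Å (0.73).

B: Now the saddle point. Where on that stretch does it stand?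

A: The transition state lies at 51% of the stretch of the path in which the bonds change. The blind forecast that the transition state would be late does not hold: judged by how far the bond changes have come, the transition state is central.

B: How high is it?

A: The path carries a barrier in electronic energy above the minimum at the reactant end of the path at B3LYP-D3(BJ)/def2-SVP in the gas phase that comes to 17.7 kcal/mol. Beside it stands a barrier in electronic energy above the minimum at the reactant end of the path at ωB97M-V/def2-TZVP//B3LYP-D3(BJ)/def2-SVP in the gas phase that comes to 31.9 kcal/mol. The blind forecast of 30.0 kcal/mol for the barrier in electronic energy above the minimum at the reactant end of the path at B3LYP-D3(BJ)/def2-SVP in the gas phase came out 12.3 kcal/mol too high.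

B: Now the sequence of the two bonds to sulfur.

A: C4-S9 reaches half of its change at 40% of the stretch of the path in which the bonds change, and C8-S9 reaches half of its change at 51% of that stretch. The blind forecast that C4-S9 would change before C8-S9 along the path has the numbers leaning in its favour: they put C4-S9 ahead, though not by enough on every measure for a firm call.

B: And the shape of the path as a whole?

A: The forecast that the path would run in one stage holds: the path has a single stage.

B: What is there to see at the close of the stretch?

A: The same two bonds to sulfur tell it. At 100% of the stretch of the path in which the bonds change the electronic energy at B3LYP-D3(BJ)/def2-SVP in the gas phase is 7.5 kcal/mol above the minimum at the reactant end of the path, with C4-S9 at 2.80 Å (bond order 0.05), C8-S9 at 2.85 Å (0.06). The point at 100% of that stretch is not the path's end: its energy stands 9.5 kcal/mol above the minimum at the product end of the path. The calculation gives a -2.0 kcal/mol reaction energy in electronic energy between the minima at the two ends of the path at B3LYP-D3(BJ)/def2-SVP in the gas phase. With the geometries unchanged, a better level, ωB97M-V/def2-TZVP, gives this step a reaction energy of +10.8 kcal/mol. In electronic energy the step is therefore uphill, not downhill.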